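`C[C:4](=[O:6])[C@H:3](c1ccccn1)[SiH3:8]>>C/[C:4]([O:6][SiH3:8])=[CH:3]\c1ccccn1`

`C[C:4](=[O:6])[C@@H:3](c1ccncc1)[SiH3:8]>>C/[C:4]([O:6][SiH3:8])=[CH:3]\c1ccncc1`

The two reactions drawn here belong to one class: read from left to right, each is a 1,3-shift of a silyl group from carbon to oxygen.

Both reactions start from the same kind of frame: a methyl ketone, with C4 as the carbonyl carbon and O6 as its oxygen. Beside the carbonyl stands C3, which carries one hydrogen, a silyl group through Si8, and a pyridine ring. The methyl group on C4 and the hydrogen on C3 stay where they are, and the silicon keeps its three hydrogens. The bond changes are the same in the 2-pyridyl member and the 4-pyridyl member: Si8-C3 breaks, Si8-O6 forms, C3-C4 rises to a double bond and C4-O6 drops to a single bond. The one group that is changed is the pyridyl ring, and it sits directly on C3, an atom that loses its bond to Si8. In the 2-pyridyl member the ring nitrogen stands next to the ring carbon joined to C3; in the 4-pyridyl member it stands straight across the ring from that carbon. Each product is a silyl enol ether: O6 carries the silyl group, and the new double bond joins C4, with its methyl group, to C3, with its hydrogen and pyridyl ring.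

Either member's barrier starts from the reactant at its lowest located minimum; one set of geometries, from B3LYP-D3(BJ)/def2-SVP, serves both levels; the numbers compared are electronic energies in the gas phase; no lower barrier is named where the two lie within 1.0 kcal/mol. The 2-pyridyl member comes to a barrier of 23.8 kcal/mol at B3LYP/def2-SVP, the 4-pyridyl member to one of 25.0 kcal/mol; the gap is 1.2 kcal/mol, and the lower barrier is the 2-pyridyl member's. At B3LYP-D3(BJ)/def2-SVP, the 2-pyridyl member has a barrier of 25.6 kcal/mol and the 4-pyridyl member one of 26.4 kcal/mol, a gap of 0.8 kcal/mol: too close to call. Between B3LYP/def2-SVP and B3LYP-D3(BJ)/def2-SVP the two barriers move by +1.8 kcal/mol (the 2-pyridyl member) and +1.4 kcal/mol (the 4-pyridyl member); the gap, the 4-pyridyl member's barrier less the 2-pyridyl member's, goes from +1.2 kcal/mol to +0.8 kcal/mol: a move of 0.4 kcal/mol. Over 196 counted pairs, made of 185 reactions of this class, the same change of level moves a barrier by 0.7 kcal/mol in the median and a pair's gap by 0.5 kcal/mol, sizes without sign; eight of ten gaps move by 1.2 kcal/mol or less; counted over the 139 pairs whose gap is called at B3LYP/def2-SVP: the same order at B3LYP-D3(BJ)/def2-SVP in 109, the other order in 2, too close to call in 28; this pair is one of those counted. Turning to a further pair of the class, the gap at B3LYP-D3(BJ)/def2-SVP is usually found within 1.2 kcal/mol of the gap at B3LYP/def2-SVP; the barriers themselves move somewhat further: 0.7 kcal/mol in the median against 0.5 kcal/mol, less than twice as far; these numbers leave aside how near either level comes to the truth. Here the gap moves by 0.4 kcal/mol and so lies within the 1.2 kcal/mol that eight of ten keep; the 2-pyridyl member has the lower barrier at B3LYP/def2-SVP; at B3LYP-D3(BJ)/def2-SVP the two are too close to call.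

How often such an estimate holds was counted on some computed cases of the class; for further cases it may hold less often.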